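Bonds to make, bonds to change: I write the step down and read them off. `O=C1CC[N+:6](=[CH2:1])[N-:5]1.CC(=O)O[CH:7]=[CH2:9]>>CC(=O)O[C@@H:7]1[CH2:1][N:6]2CCC(=O)[N:5]2[CH2:9]1`

C1-C7 forms. N5-C9 forms. C1-N6 drops to a single bond. C7-C9 drops to a single bond.

The step drawn here, read from left to right, is a 1,3-dipolar cycloaddition of an azomethine imine to an alkene.

The left partner, `[CH2:1]=[N+:6]1CCC(=O)[N-:5]1`, carries a ring of five atoms: two nitrogens, two methylene carbons and one carbonyl carbon. N6 bears the positive formal charge and holds the methylene carbon C1. N5 bears the negative formal charge and is bonded to the carbonyl carbon. The right partner, `[CH2:9]=[CH:7]OC(C)=O`, is an alkene of two carbons. C7 bears the acetoxy group. C9 is the plain methylene end. So C1 has to meet C7, and N5 has to meet C9.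

The two methylene carbons of the ring and the carbonyl group are drawn alike on both sides. The acetoxy group is drawn alike on both sides too. The product, `CC(=O)O[C@@H:7]1[CH2:1][N:6]2CCC(=O)[N:5]2[CH2:9]1`, holds two five-membered rings, and they share both nitrogens. Both formal charges are gone there. C1 and C9 are ring methylene carbons there, both bonded to nitrogen. In the product C7 is a stereocentre, drawn with its configuration. The transition state on this path has the exo shape, with the acetoxy group as reference.

What is open is the height of the climb and where its top lies on the way. I fix my terms now. Here the level is B3LYP-D3(BJ)/def2-SVP in the gas phase, energies are told in electronic energy and a barrier is measured from the complex of the two partners, save where something else is named. Bond orders are Wiberg bond orders in the IAO basis.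

I watch two pairs of atoms: C1 with C7, and N5 with C9. 26% of the way along the stretch of the path in which the bonds change, the electronic energy at B3LYP-D3(BJ)/def2-SVP in the gas phase lies 14.5 kcal/mol above the complex of the two partners; C1-C7 measures 2.46 Å (bond order 0.14), N5-C9 measures 2.41 Å (0.13).

Where does the transition state lie? The transition state comes at 48% of the stretch of the path in which the bonds change.

How high is the barrier? The calculation puts the climb at an 18.9 kcal/mol barrier above the complex of the two partners, in electronic energy at B3LYP-D3(BJ)/def2-SVP in the gas phase. Right beside it stands a 20.6 kcal/mol barrier above the complex of the two partners, in electronic energy at ωB97M-V/def2-TZVP//B3LYP-D3(BJ)/def2-SVP in the gas phase.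

How far have the bond changes come at that saddle point? Judged by how far the bond changes have come at the transition state, 38% on average (under 40% early, over 60% late), the transition state is early; the per cent of the stretch says where it lies on the way, which is another measure. Along the path the bonds change in one stage.

I go back to the same two pairs: C1 with C7, and N5 with C9. 49% of the way along the stretch of the path in which the bonds change, the electronic energy at B3LYP-D3(BJ)/def2-SVP in the gas phase lies 18.9 kcal/mol above the complex of the two partners; C1-C7 measures 2.13 Å (bond order 0.42), N5-C9 measures 2.19 Å (0.35).

From the point at 49% of that stretch the energy has 48.1 kcal/mol yet to fall to the minimum at the product end of the path. The calculation gives a reaction energy of -29.2 kcal/mol between the minima at the two ends of the path, in electronic energy at B3LYP-D3(BJ)/def2-SVP in the gas phase.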